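A: Here is the step as drawn: `C[C:3](=[O:9])[N:7](C)[SiH2:8]c1ccc(Br)cc1>>C/[C:3]([O:9][SiH2:8]c1ccc(Br)cc1)=[N:7]\C`. On the left, N7 carries a methyl group and Si8, C3 carries a methyl group and a double bond to O9, and Si8 carries two hydrogens and a bromophenyl ring.

B: Which bonds must change?

A: Si8-O9 forms and Si8-N7 breaks. N7-C3 rises to a double bond and C3-O9 drops to a single bond.

A: The step drawn here, read from left to right, is a 1,3-shift of a silyl group from nitrogen to oxygen.

B: What would one expect from these structures?

A: The forecaster reasoned that silicon could expand its coordination. The forecaster pictured one transition state with Si8 bound to both N7 and O9. It reasoned that no bond would be fully broken, so the barrier should stay beneath the strength of the silicon-nitrogen bond. The forecaster argued that the angle at C3 would have to be pinched, and that this should keep the barrier up. It thought the bromophenyl group would make silicon a little more accepting, so the barrier should fall slightly.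

B: And the energy of the product?

A: The forecaster reasoned that the new silicon-oxygen bond should be stronger than the silicon-nitrogen bond it replaced. It judged that the amide delocalization of the reactant would weigh more, so the step should run uphill.

B: How high is the saddle point?

A: One convention first: unless the sentence names something else, read every energy as electronic energy at ωB97M-V/def2-TZVP on geometries from B3LYP-D3(BJ)/def2-SVP in the gas phase and every barrier as measured from the reactant at its lowest located minimum. The calculation gives a barrier that comes to 11.8 kcal/mol in electronic energy above the reactant at its lowest located minimum at ωB97M-V/def2-TZVP//B3LYP-D3(BJ)/def2-SVP in the gas phase. The blind forecast of 27.0 kcal/mol for the barrier in electronic energy above the reactant at its lowest located minimum at ωB97M-V/def2-TZVP//B3LYP-D3(BJ)/def2-SVP in the gas phase proved 15.2 kcal/mol too high.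

B: Now zero-point energy?

A: With it included, the step has a barrier that comes to 11.0 kcal/mol in electronic energy with zero-point energy above the reactant at its lowest located minimum at ωB97M-V/def2-TZVP//B3LYP-D3(BJ)/def2-SVP in the gas phase.

B: Enthalpy?

A: For enthalpy there is a barrier that comes to 10.8 kcal/mol in enthalpy above the reactant at its lowest located minimum at ωB97M-V/def2-TZVP//B3LYP-D3(BJ)/def2-SVP in the gas phase.

B: And free energy?

A: The free energy of activation is the free-energy difference between the saddle point and the reactant, the quantity on which a rate depends. The harmonic treatment yields a barrier that comes to 10.6 kcal/mol in free energy (harmonic, 1 atm) above the reactant at its lowest located minimum at ωB97M-V/def2-TZVP//B3LYP-D3(BJ)/def2-SVP in the gas phase. At the other standard state it yields a barrier that comes to 10.6 kcal/mol in free energy (harmonic, 1 M) above the reactant at its lowest located minimum at ωB97M-V/def2-TZVP//B3LYP-D3(BJ)/def2-SVP in the gas phase. The treatment of low modes after Grimme brings a barrier that comes to 11.1 kcal/mol in free energy (low modes after Grimme, 1 atm) above the reactant at its lowest located minimum at ωB97M-V/def2-TZVP//B3LYP-D3(BJ)/def2-SVP in the gas phase. Its counterpart at the other standard state is a barrier that comes to 11.1 kcal/mol in free energy (low modes after Grimme, 1 M) above the reactant at its lowest located minimum at ωB97M-V/def2-TZVP//B3LYP-D3(BJ)/def2-SVP in the gas phase.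

B: What if the geometries stay and the level changes?

A: Keeping the structures of the saddle point and of the minima on both sides as B3LYP-D3(BJ)/def2-SVP gave them, the barrier in electronic energy above the reactant at its lowest located minimum in the gas phase is 14.2 kcal/mol at B3LYP-D3(BJ)/def2-SVP, 13.1 kcal/mol at B3LYP-D3(BJ)/6-31G(d), 13.0 kcal/mol at M06-2X/6-31G(d), 11.4 kcal/mol at PBE0-D3(BJ)/def2-TZVP and 11.8 kcal/mol at ωB97M-V/def2-TZVP.

B: And each shift against the geometry's own level?

A: In electronic energy in the gas phase, the change from B3LYP-D3(BJ)/def2-SVP to B3LYP-D3(BJ)/6-31G(d)//B3LYP-D3(BJ)/def2-SVP lowers the barrier, counted from the reactant at its lowest located minimum, by 1.1 kcal/mol. Next, in electronic energy in the gas phase, the change from B3LYP-D3(BJ)/def2-SVP to M06-2X/6-31G(d)//B3LYP-D3(BJ)/def2-SVP lowers the barrier, counted from the reactant at its lowest located minimum, by 1.2 kcal/mol. Then, in electronic energy in the gas phase, the change from B3LYP-D3(BJ)/def2-SVP to PBE0-D3(BJ)/def2-TZVP//B3LYP-D3(BJ)/def2-SVP lowers the barrier, counted from the reactant at its lowest located minimum, by 2.8 kcal/mol.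

B: Where does the step lead?

A: The path ends with a 3.9 kcal/mol reaction energy in electronic energy between the minima at the two ends of the path at ωB97M-V/def2-TZVP//B3LYP-D3(BJ)/def2-SVP in the gas phase. Its two ends also show a 5.6 kcal/mol reaction energy in electronic energy between the minima at the two ends of the path at B3LYP-D3(BJ)/def2-SVP in the gas phase. The separate species give a 3.9 kcal/mol reaction energy in electronic energy between the reactant and the product, each at its lowest located minimum at ωB97M-V/def2-TZVP//B3LYP-D3(BJ)/def2-SVP in the gas phase. The blind forecast of 4.0 kcal/mol for the reaction energy in electronic energy between the reactant and the product, each at its lowest located minimum at ωB97M-V/def2-TZVP//B3LYP-D3(BJ)/def2-SVP in the gas phase proved 0.1 kcal/mol too high, which counts as a hit.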